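The forecaster thought of one concerted extrusion of sulfur dioxide the moment it saw the two structures. Before going further with that thought, what can be read off the drawing? The reactant `CCC(=O)[C:8]1=[C:2](C)[CH2:1][S:9](=O)(=O)[CH2:6]1` is a five-membered ring with two oxygens on its sulfur. S9 is bonded to the methylene carbons C1 and C6, C2 carries the methyl group, C8 carries the propanoyl group, and C2 and C8 share the double bond of the ring. The products are the open diene `[CH2:1]=[C:2](C)[C:8](=[CH2:6])C(=O)CC` and sulfur dioxide `O=[S:9]=O`. On the way there C1-S9 and C6-S9 break, C1-C2 rises to a double bond, C8-C6 rises to a double bond, and C2-C8 drops to a single bond. That much is drawing. What has to be known next is how far those changes go at the saddle point, and what it costs to get there. What can a reader of structures alone say about that?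

The forecaster reasoned that the two methylene ends would leave the sulfur in one motion. It pictured a saddle point with both carbon-sulfur bonds stretched but unbroken. The forecaster reasoned that the new C8-C6 double bond would enter conjugation with the carbonyl of the propanoyl group. That conjugation should stabilize the developing diene and should pull the step toward earlier breaking on the C6 side. C6-S9 was expected to stand somewhat longer than C1-S9 at the saddle point, and both bonds were expected to look partly broken. The forecaster argued that two strong bonds breaking in one step would push the barrier up. It reasoned that the gain of conjugation would keep the barrier in check, and that the acyl group would help. The forecaster concluded that the transition state would be central because the bonds would be only partly stretched.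

Now each item in turn, beginning with the distances. How long is C1-S9 in the ring, and how long at the saddle point? The optimised structures have C1-S9 measuring 1.83 Å at the reactant end of the path and C1-S9 measuring 2.44 Å at the transition state. The forecast of 2.32 Å for C1-S9 came out 0.12 Å too short, which counts as a hit. The same two questions apply to the other breaking bond. The path shows C6-S9 measuring 1.83 Å at the reactant end of the path and C6-S9 measuring 2.21 Å at the transition state. The forecast of 2.42 Å for C6-S9 came out 0.21 Å too long. Set side by side, C6-S9 at the transition state, 2.21 Å, is shorter than C1-S9, 2.44 Å. The forecast that C6-S9 would break earlier and be the longer of the two does not hold.

A distance alone leaves open how much of a bond remains, and that needs a second measure. Charges are IAO charges and bond orders are Wiberg bond orders in the IAO basis, at B3LYP-D3(BJ)/def2-SVP. The two carbon-sulfur bonds stand at a C1-S9 bond order of 0.28 at the transition state and a C6-S9 bond order of 0.39. What of the carbon frame? There the saddle point holds a C1-C2 bond order of 1.43, a C8-C6 bond order of 1.33 and a C2-C8 bond order of 1.37. How many stages does all this take? Along the path the bonds change in one stage. And how far have the breaking bonds come? In the calculation C1-S9 stands at 63% of its change in bond order at the transition state, while C6-S9 stands at 49% of its change in bond order. The two breaking bonds have made 56% of their change in bond order on average, with a synchronicity of 0.88 at the transition state. The blind forecast that the transition state would be central holds: the saddle point is central.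

What do the charges say about the atoms that part company? On sulfur, the calculation sets S9 with a charge of 1.93 e at the reactant end of the path beside S9 with a charge of 1.52 e at the transition state. One methylene end pairs up as C1 with a charge of -0.45 e at the reactant end of the path beside C1 with a charge of -0.31 e at the transition state. The other has C6 with a charge of -0.45 e at the reactant end of the path beside C6 with a charge of -0.33 e at the transition state.

All of that is geometry and charge. The remaining question is the price, and its terms must be fixed before any energy can be weighed. The level is ωB97M-V/def2-TZVP//B3LYP-D3(BJ)/def2-SVP in the gas phase and the energies are given in electronic energy, unless something else is named; a barrier is counted from the reactant at its lowest located minimum. How does the step stand overall? The calculation assigns it a 20.0 kcal/mol reaction energy in electronic energy between the separate, relaxed molecules of the two sides at ωB97M-V/def2-TZVP//B3LYP-D3(BJ)/def2-SVP in the gas phase. Does a surrounding medium alter the barrier? Going from the gas phase to a conductor-like polarizable continuum model of toluene at B3LYP-D3(BJ)/def2-SVP, in electronic energy, raises the barrier, counted from the reactant at its lowest located minimum, by 1.3 kcal/mol. Likewise, going from the gas phase to the SMD (solvation model based on density) continuum model of toluene at B3LYP-D3(BJ)/def2-SVP, in electronic energy, raises the barrier, counted from the reactant at its lowest located minimum, by 1.5 kcal/mol. With acetonitrile, going from the gas phase to a conductor-like polarizable continuum model of acetonitrile at B3LYP-D3(BJ)/def2-SVP, in electronic energy, raises the barrier, counted from the reactant at its lowest located minimum, by 2.3 kcal/mol. And going from the gas phase to the SMD (solvation model based on density) continuum model of acetonitrile at B3LYP-D3(BJ)/def2-SVP, in electronic energy, raises the barrier, counted from the reactant at its lowest located minimum, by 2.6 kcal/mol. Last, how much does the answer depend on the method? On the geometries optimised at B3LYP-D3(BJ)/def2-SVP, the saddle point's and those of the minima on both sides, the barrier in electronic energy above the reactant at its lowest located minimum in the gas phase comes to 21.1 kcal/mol at B3LYP-D3(BJ)/def2-SVP, 24.3 kcal/mol at B3LYP-D3(BJ)/6-31G(d), 26.7 kcal/mol at B3LYP-D3(BJ)/def2-TZVP, 28.9 kcal/mol at M06-2X/6-311+G(d,p) and 35.0 kcal/mol at ωB97M-V/def2-TZVP. The blind forecast of 34.0 kcal/mol for the barrier in electronic energy above the reactant at its lowest located minimum at ωB97M-V/def2-TZVP//B3LYP-D3(BJ)/def2-SVP in the gas phase came out 1.0 kcal/mol too low, which counts as a hit.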